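A: In `C[C@@H](O)[C@H](O)/C=C/[C@H]1CO[C@@H](/C=C/[CH:3]=[CH2:7])[C@@H]1O.C1CCC([C:6]#[N+:2][O-:8])CC1>>C[C@@H](O)[C@H](O)/C=C/[C@H]1CO[C@@H](/C=C/[C@@H:3]2[CH2:7][C:6](C3CCCCC3)=[N:2][O:8]2)[C@@H]1O` the bonds to make are C7-C6 and C3-O8, and no bond on the drawing breaks outright. C7-C3 becomes single, and the triple bond C6-N2 is drawn as a double bond in the product.

B: What sits on the reacting atoms?

A: C7 is a terminal methylene carbon. C3 carries one hydrogen and is joined to a further carbon-carbon double bond, which is attached to a ring carbon next to the ring oxygen of the substrate. C6 bears the cyclohexyl ring. N2 carries a formal plus charge and O8 a formal minus charge.

B: And the product?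

A: It holds a new five-membered ring. The reaction is a cycloaddition of a nitrile oxide to a terminal alkene.

B: How long are the new bonds at the saddle point, and which of them has come further?

A: One convention comes in here: GFN2-xTB yielded both the charges and the Wiberg bond orders. The optimised structure has 2.20 Å for C7-C6 and 2.25 Å for C3-O8 at the transition state. Beside these stand C7-C6 at 1.51 Å at the product end of the path and C3-O8 at 1.44 Å at the product end of the path. The bond orders of the new bonds are a C7-C6 bond order of 0.28 at the transition state and a C3-O8 bond order of 0.18.

B: And what of C7-C3, C6-N2 and N2-O8?

A: The computation finds a C7-C3 bond order of 1.62, a C6-N2 bond order of 2.10 and an N2-O8 bond order of 1.38.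

B: Which partner gives electrons?

A: In the calculation, the substrate has given up electron density at the transition state, and the cyclohexyl nitrile oxide has taken up electron density at the saddle point.

B: How high does the barrier lie, and where does the step finish?

A: The neural network potential OrbMol v2 gave the energies and geometries. The potential was fitted to ωB97M-V with def2-TZVPD. Energies and geometries both carry a correction from a small network taught on similar steps at the potential's target DFT level. A note on the energies: the scale is gas-phase electronic energy, from the two partners' complex. The calculation shows a barrier of 22.4 kcal/mol. The step closes with a reaction energy of -39.9 kcal/mol from the first minimum to the last. A single arrangement and conformer of the partners was followed, and a lower one is not ruled out.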